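`C=[N:9][C@H:4](N)[NH:5][CH2:3]O`

On seeing the structures, the forecaster thought of a four-centre rearrangement closed through C3, N5, C4 and N9. The reactant is `C=N[C@H](N)NCO`, with labels `C=[N:9][C@H:4](N)[NH:5][CH2:3]O`, and the two products are `[H]/N=C\N` and `C=NCO`.

What must change between these pictures? C3-N9 forms. C3-N5 breaks, and C4-N9 breaks as well. In the reactant C4 and N5 share a single bond as drawn, and in the product a double bond stands between them. The reacting atoms make a ring of four at the saddle point.

How high would the barrier be? The forecaster reasoned that a saturated carbon handed between two nitrogens one carbon apart would be geometrically awkward and electronically disfavoured. It reasoned that the small ring would force acute angles. The forecaster judged that the amino group on the one carbon and the hydroxyl group on the migrating carbon would help by steadying positive character. The forecaster concluded that the cost of the four-centre geometry should remain the main term.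

Where would the transition state lie? The forecaster pictured the migrating carbon about equally placed between the nitrogen it leaves and the nitrogen that receives it. It reasoned that the bonding on the two sides would be close to balanced, so it expected a central transition state. The forecaster expected the forming bond to be the longer of the two bonds to the migrating carbon.

Now to the calculation itself.

Bond orders (Wiberg, IAO basis) and IAO charges are ours, at B3LYP-D3(BJ)/def2-SVP on the geometries of the RGD1 data set. The saddle point and the energies are that set's own: electronic energies at B3LYP-D3/TZVP in the gas phase, each side as the set optimised it, each molecule on its own. The set assigned the saddle point to this reaction with a trained classifier, and it reports no path followed from it at a DFT level.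

What does the ring look like at the saddle point? The calculation gives C3-N9 at 2.08 Å and C3-N5 at 2.35 Å and C4-N9 at 1.51 Å at the transition state. On the two bonds that meet at the migrating carbon: C3-N5 at the transition state, 2.35 Å, is longer than C3-N9, 2.08 Å.

How strongly are the ring atoms bound there? The calculation gives a C3-N9 bond order of 0.41 at the transition state and a C3-N5 bond order of 0.37. The other two ring bonds show a C4-N9 bond order of 0.85 and a C4-N5 bond order of 1.13.

How far has each bond come? On the bonds to the migrating carbon: C3-N9 has made 39% of its change in bond order, and C3-N5 has made 64% of its change in bond order. On the remaining breaking bond: C4-N9 has made 11% of its change in bond order. At the transition state, C3-N9 is further along than C4-N9, and at the transition state, C3-N5 is further along than C4-N9. On average the three forming and breaking bonds stand at 38% of their change in bond order at the transition state.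

Where does the charge sit? The calculation places C3 with a charge of 0.05 e and N5 with a charge of -0.60 e. It also gives C4 with a charge of 0.21 e and N9 with a charge of -0.19 e.

How high is the climb? The calculation gives a barrier of 77.6 kcal/mol above the reactant. The two sides differ by an 8.2 kcal/mol reaction energy. For the back reaction the calculation gives a reverse barrier above the separate products that comes to 69.4 kcal/mol.

What became of the forecast, item by item? On the forming bond: the blind forecast of 2.10 Å for C3-N9 at the transition state was 0.02 Å too long, which counts as a hit. On the breaking bond at the migrating carbon: the forecast of 2.00 Å for C3-N5 was 0.35 Å too short. On the look of the saddle point: the blind forecast that the transition state would be central does not hold: the saddle point is early. On the height: the blind forecast of 45.0 kcal/mol for the barrier was 32.6 kcal/mol too low.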